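Two bonds have to be made in `COC(OC)[C:6]#[N+:2][S-:5].C[C:1]#[C:7]C(F)F>>COC(OC)[c:6]1[n:2][s:5][c:1](C)[c:7]1C(F)F`: C6-C7 and S5-C1. As drawn, C6-N2 and C7-C1 are triple bonds at the outset, and all four of these atoms end up inside the new ring of `COC(OC)c1nsc(C)c1C(F)F`. That ring has five members. One partner is `COC(OC)[C:6]#[N+:2][S-:5]`, with a formal plus on N2 and a formal minus on S5. The other is `C[C:1]#[C:7]C(F)F`, with a methyl group on C1 and a difluoromethyl group on C7.

Now the one change. The second reaction keeps that alkyne and puts a 4-chlorophenyl group on C6 in place of the dimethoxymethyl group, giving the partner `[S-:5][N+:2]#[C:6]c1ccc(Cl)cc1`. C6 is an atom that gains a bond, so the swapped group sits directly on a reacting carbon. What does the swap do to the barrier? What does it do to C6-C7, which starts at that carbon, and what to S5-C1, whose atoms lie further off?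

Unless something else is named, barriers are counted from the complex of the two partners and given in electronic energy, in the gas phase, at ωB97M-V/def2-TZVP//B3LYP-D3(BJ)/def2-SVP. In the calculation, from the 4-chlorophenyl member to the dimethoxymethyl member the barrier in electronic energy above the complex of the two partners at ωB97M-V/def2-TZVP//B3LYP-D3(BJ)/def2-SVP in the gas phase goes down by 2.7 kcal/mol, from 17.3 kcal/mol to 14.6 kcal/mol.

For a chemist who wants this ring, the place to look now is the saddle point of each member. Bond orders are Wiberg bond orders in the IAO basis and charges are IAO charges, at B3LYP-D3(BJ)/def2-SVP. The transition state is early in both members.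

Take the bond at the swapped group. Does C6-C7 respond to the change? The two members are about the same in the C6-C7 distance, the charge on C7 and the charge on C1, all at the transition state.

Then the bond on the sulfur side of the ring. How long is S5-C1 at each saddle point? S5-C1 at the transition state of the 4-chlorophenyl member, 2.69 Å, is shorter than that bond at the transition state of the dimethoxymethyl member, 2.79 Å.

How evenly do the two new bonds come on in each member? At the transition state of the 4-chlorophenyl member, S5-C1 and C6-C7 are about equally far along, and C6-C7 and S5-C1 are about equally far along at the transition state of the dimethoxymethyl member.

What charge sits on the reacting atoms? The charge on S5 at the transition state of the dimethoxymethyl member, 0.01 e, is more negative than that at the transition state of the 4-chlorophenyl member, 0.04 e. The carbon that carries the swapped group has 0.11 e on C6 at the transition state of the 4-chlorophenyl member, beside 0.09 e on C6 at the transition state of the dimethoxymethyl member.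

Where does the step end? The reaction energy in electronic energy between the minima at the two ends of the path at ωB97M-V/def2-TZVP//B3LYP-D3(BJ)/def2-SVP in the gas phase for the dimethoxymethyl member, -83.5 kcal/mol, is lower than that for the 4-chlorophenyl member, -80.9 kcal/mol.

Which distance at the transition state goes along with the barrier here?

In this pair the lower barrier in electronic energy above the complex of the two partners at ωB97M-V/def2-TZVP//B3LYP-D3(BJ)/def2-SVP in the gas phase goes with the longer S5-C1 distance at the transition state.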